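I start from the drawings. The first member is `[CH3:9][C:6]#[C:8][CH:1]=[O:7]`, the second is `C#C[C:1](=[O:7])[C:8]#[C:6][CH3:9]`. In both, a methyl group at C9 sits on one end of a triple bond. The carbonyl carbon C1 sits on the other end, and O7 hangs on C1. The reaction I have to run is `[CH3:9][C:6]#[C:8][CH:1]=[O:7]>>[OH:7][CH:1]=[C:8]=[C:6]=[CH2:9]` for the hydrogen member and `C#C[C:1](=[O:7])[C:8]#[C:6][CH3:9]>>C#C[C:1]([OH:7])=[C:8]=[C:6]=[CH2:9]` for the ethynyl member.

What must happen? C9-H9 breaks. O7-H9 forms. H9 crosses from carbon to oxygen, and the reacting atoms close a ring of six atoms on the way. In the drawn product C9-C6 rises to a double bond, C6-C8 drops from a triple to a double bond, C8-C1 rises to a double bond, and C1-O7 drops to a single bond. I end with a chain of cumulated double bonds that carries a hydroxyl group.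

Now the one change. C1 bears a hydrogen in one member and an ethynyl group in the other. C1 itself takes no part in the two bonds to H9. It is the neighbour of O7, the atom that receives H9, and it stands three bonds away from C9.

What would one guess from that alone? The forecaster reasoned that the ethynyl group would join a longer conjugated chain as the cumulene emerges. It thought that this group on C1 would steady the negative charge on O7 while H9 is still in transit. It reasoned that the group would also make the hydrogen on C9 easier to give up. The forecaster judged these effects to be small and expected a small advantage for the ethynyl member.

I need energies now, and a convention comes with them: what follows is electronic energy at ωB97M-V/def2-TZVP on geometries from B3LYP-D3(BJ)/def2-SVP in the gas phase wherever nothing else is named, with each barrier counted from the minimum at the reactant end of the path. For the two climbs the calculation gives a plain result: the barrier in electronic energy above the minimum at the reactant end of the path at ωB97M-V/def2-TZVP//B3LYP-D3(BJ)/def2-SVP in the gas phase of the ethynyl member and that of the hydrogen member lie 0.7 kcal/mol apart, which counts as about the same.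

I turn to the saddle points. On their place along the path, the transition state is central in both members. Before I touch charges I fix their meaning: the charges are IAO charges and the bond orders are of Wiberg's kind, in the IAO basis, at B3LYP-D3(BJ)/def2-SVP. O7 is next to the changed group. I ask about O7-H9, then about C9-H9, then about the charges on the three atoms of the transfer. The calculation finds that the two members are about the same in the O7-H9 distance, the C9-H9 distance, the charge on H9, the charge on C9 and the charge on O7, all at the transition state.

Where does the step end? By the calculation, the reaction energy in electronic energy between the minima at the two ends of the path at ωB97M-V/def2-TZVP//B3LYP-D3(BJ)/def2-SVP in the gas phase for the hydrogen member, 16.7 kcal/mol, and that for the ethynyl member, 16.9 kcal/mol, are about the same.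

The geometry's own level gives a 59.8 kcal/mol barrier in electronic energy above the minimum at the reactant end of the path at B3LYP-D3(BJ)/def2-SVP in the gas phase for the hydrogen member. Beside it stands a 58.4 kcal/mol barrier in electronic energy above the minimum at the reactant end of the path at B3LYP-D3(BJ)/def2-SVP in the gas phase for the ethynyl member.

On the ranking of the two members: the blind forecast that the ethynyl member would have the lower barrier does not hold: the barrier in electronic energy above the minimum at the reactant end of the path at ωB97M-V/def2-TZVP//B3LYP-D3(BJ)/def2-SVP in the gas phase for the hydrogen member, 61.7 kcal/mol, and that for the ethynyl member, 61.0 kcal/mol, are about the same.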